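`C=C[N:1]=[N+:5]=[N-:4].CC(=O)OCC[C:7]#[CH:3]>>C=C[n:1]1[n:5][n:4][c:7](CCOC(C)=O)[cH:3]1`

`C=C[N:1]=[N+:5]=[N-:4].CCOC[C:7]#[CH:3]>>C=C[n:1]1[n:5][n:4][c:7](COCC)[cH:3]1`

Taken from left to right as drawn, the one reaction is a 1,3-dipolar cycloaddition of an azide to an alkyne and so is the other.

The single change between the two structures lies in the alkyne: the acetoxymethyl member carries an acetoxymethyl group where the ethoxy member carries an ethoxy group, and the azide is the same in both. On the left-hand side of each reaction stand two molecules. One is vinyl azide, with its nitrogen chain N1, N5, N4 and the vinyl group on N1. The other is an alkyne with the triple bond C3-C7, where C3 bears a hydrogen and C7 bears the side chain. On the right-hand side stands one molecule, a triazole, whose five-membered ring holds three nitrogen atoms and two carbon atoms. The right-hand side has two bonds that the left-hand side has not, N1-C3 and N4-C7, in both members. As drawn, no bond is gone: C3-C7 and N5-N4 are both bonds of the new ring. On each side of both reactions, C7 bears a methylene carbon, and the changed group stands on that methylene, one atom further off than an atom whose bonds change. The acetoxymethyl group is joined there through its carbon, the ethoxy group through its oxygen.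

Lower means more negative or less positive, and a lower member is named only where the two differ by more than 1.0 kcal/mol; the structures of reactants and products were optimised once, at B3LYP-D3(BJ)/def2-SVP, and their harmonic frequencies come from that level too; what is compared throughout is the reaction energy at B3LYP-D3(BJ)/def2-SVP in the gas phase; right-hand side less left-hand side, taken between the separate, relaxed molecules of the two sides: that is either member's reaction energy; the conditions behind a free energy are an ideal gas at 1 atm for each molecule, and 298.15 K; two molecules end as one in both reactions: translation and rotation are given up for vibration, a loss of entropy that the free energy counts and the electronic energy does not.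

Taken in electronic energy, the reaction energy is -73.3 kcal/mol in the acetoxymethyl member's case and -73.7 kcal/mol in the ethoxy member's, 0.4 kcal/mol from each other: no lower member is named.

The reaction energies in free energy are -54.5 kcal/mol (the acetoxymethyl member) and -56.5 kcal/mol (the ethoxy member); the ethoxy member's reaction energy is the lower of the two, by 2.0 kcal/mol.

On paper, the ethoxy member's reaction forwards and the acetoxymethyl member's backwards add up to an exchange, whose energy is the ethoxy member's reaction energy less the acetoxymethyl member's.

Between electronic energy and free energy the shifts in reaction energy are +18.8 kcal/mol for the acetoxymethyl member, +17.2 kcal/mol for the ethoxy member; with its sign, the difference is -0.4 kcal/mol before and -2.0 kcal/mol after the change, 1.6 kcal/mol apart.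

For this class the count runs over 420 pairs, which draw on 327 reactions: a reaction energy shifts by 18.2 kcal/mol in the median, a difference by 0.4 kcal/mol (sizes only); eight in ten differences change by 0.8 kcal/mol at most; a lower member is named in electronic energy in 264 pairs; in free energy that member stays lower in 225, gives way in none, and the call is too close in 39; this pair was itself counted.

If a further pair from the class is to be judged, the difference in electronic energy serves as the estimate in free energy, to within 0.8 kcal/mol eight times out of ten; in 225 of the 264 ranked pairs the lower member stays the same; for a single reaction energy the median shift is 18.2 kcal/mol, two times the difference's 0.4 kcal/mol or more; whether the harmonic treatment is right in itself, these counts do not say.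

Held against that rule, this pair's difference changes by 1.6 kcal/mol, outside the rule's 0.8 kcal/mol; and a ranking is possible in free energy (the ethoxy member lower) but not in electronic energy.

How often such an estimate holds was counted on some computed cases of the class; for further cases it may hold less often.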